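Two alkynes meet the same partner here, and the reaction of the chloro alkyne is drawn as `C/[N+:2]([CH2-:8])=[CH:4]\c1ccc(F)cc1.Cl[C:3]#[CH:6]>>C[N:2]1[CH2:8][CH:6]=[C:3](Cl)[C@H:4]1c1ccc(F)cc1`. The nitrogen partner, `C/[N+:2]([CH2-:8])=[CH:4]\c1ccc(F)cc1`, carries a methylene end at C8 and a benzylic end at C4, and the fluorophenyl ring sits on C4. In the alkyne `Cl[C:3]#[CH:6]`, chlorine sits on C3 and hydrogen on C6. The second reaction uses `OC[C:3]#[CH:6]` instead, with a hydroxymethyl group on C3 and all else alike. The changed group sits directly on an atom that gains a bond. C4-C3 forms at that atom, C8-C6 forms at C6, and a ring of five atoms closes.

What should the change do? The forecaster reasoned that the barrier would be governed by how well the alkyne could accept electron density. Chlorine on C3 should pull electron density inductively and should lower the alkyne's empty orbital. The hydroxymethyl group was thought to withdraw only weakly and to offer no stabilisation of charge at C3. The forecaster concluded that the chloro member would have the lower barrier and guessed a size for the gap.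

The level is ωB97M-V/def2-TZVP//B3LYP-D3(BJ)/def2-SVP in the gas phase, the energies are given in electronic energy and a barrier is counted from the separated molecules, unless something else is named. The blind forecast that the chloro member would have the lower barrier does not hold: the barrier in electronic energy above the separated molecules at ωB97M-V/def2-TZVP//B3LYP-D3(BJ)/def2-SVP in the gas phase for the chloro member, -1.7 kcal/mol, is higher than that for the hydroxymethyl member, -3.0 kcal/mol. On the size of the gap, the blind forecast of 2.0 kcal/mol for the gap by which the chloro member would lie below the other, both barriers taken in electronic energy above the separated molecules at ωB97M-V/def2-TZVP//B3LYP-D3(BJ)/def2-SVP in the gas phase, came out 3.3 kcal/mol too large.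

Taking one member against the other, the barrier in electronic energy above the separated molecules at ωB97M-V/def2-TZVP//B3LYP-D3(BJ)/def2-SVP in the gas phase of the hydroxymethyl member lies 1.3 kcal/mol below that of the chloro member. For comparison, the barrier in electronic energy above the separated molecules at B3LYP-D3(BJ)/def2-SVP in the gas phase for the hydroxymethyl member, -4.7 kcal/mol, is lower than that for the chloro member, -3.4 kcal/mol.

What do the two transition states look like at the atoms of the new ring? The charges are IAO charges and the bond orders are of Wiberg's kind, in the IAO basis, at B3LYP-D3(BJ)/def2-SVP. The transition state is early in both members. The changed group stands on C3, and the new bond at that atom is the one to ask about now. The two members are about the same in the C4-C3 distance, the charge on C4, the charge on C8 and the charge on C6, all at the transition state. At C6, the other alkyne carbon, C8-C6 at the transition state of the hydroxymethyl member, 2.44 Å, is shorter than that bond at the transition state of the chloro member, 2.57 Å.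

Now each member by itself. C4-C3 at the transition state of the chloro member, 2.58 Å, and C8-C6, 2.57 Å, are about the same, and C8-C6 and C4-C3 are about equally far along at the transition state of the chloro member. C8-C6 at the transition state of the hydroxymethyl member, 2.44 Å, is shorter than C4-C3, 2.58 Å.

What of the atom that carries the changed group? Here the charge on C3 at the transition state of the chloro member, -0.14 e, is more negative than that at the transition state of the hydroxymethyl member, -0.09 e.

Where does the step end? With the ring closed, the reaction energy in electronic energy between the separate, relaxed molecules of the two sides at ωB97M-V/def2-TZVP//B3LYP-D3(BJ)/def2-SVP in the gas phase for the chloro member, -97.6 kcal/mol, is lower than that for the hydroxymethyl member, -92.1 kcal/mol.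

Does the C8-C6 distance at the transition state go along with the barrier here?

In this pair the lower barrier in electronic energy above the separated molecules at ωB97M-V/def2-TZVP//B3LYP-D3(BJ)/def2-SVP in the gas phase goes with the shorter C8-C6 distance at the transition state.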